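`C/[N:8]=[N+:3](\C)[N-:2]c1c(F)c(F)c(F)c(F)c1F.C[C:1]#[CH:6]>>C[N:8]1[N:3](C)[N:2](c2c(F)c(F)c(F)c(F)c2F)[CH:6]=[C:1]1C`

`C/[N:8]=[N+:3](\C)[N-:2]c1c(F)c(F)c(F)c(F)c1F.FC(F)(F)[C:1]#[CH:6]>>C[N:8]1[N:3](C)[N:2](c2c(F)c(F)c(F)c(F)c2F)[CH:6]=[C:1]1C(F)(F)F`

The two reactions drawn here belong to one class: read from left to right, each is a 1,3-dipolar cycloaddition of an azimine to an alkyne.

Both reactions start from the same azimine, and the same bonds change in each. Its backbone is a chain of three nitrogens, N8, N3 and N2. N8 carries a methyl group. N3, in the middle, carries a second methyl group and a formal positive charge. N2 carries a formal negative charge and a pentafluorophenyl ring. The partner in each case is a terminal alkyne: C6 is the carbon with the hydrogen on it, and C1 is the inner carbon that holds the substituent.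

Drawing the arrows, I see the two ends of the azimine closing onto the two ends of the triple bond. Two bonds form, N8-C1 and N2-C6, and none is drawn as breaking. N8-N3 drops to a single bond, and C1-C6 goes from a triple bond to a double bond.

The one group that differs sits directly on C1, an atom that gains a new bond. The methyl member has a methyl group there, which makes its alkyne propyne, and the trifluoromethyl member has a trifluoromethyl group in that position.

Each product is a neutral five-membered ring of N8, N3, N2, C6 and C1, with three nitrogens in a row. The methyl groups stay on N8 and N3, the pentafluorophenyl ring stays on N2, and the hydrogen stays on C6.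

No lower barrier is named where the two lie within 1.0 kcal/mol; no structure is optimised anew for either level: the geometries are those of B3LYP-D3(BJ)/def2-SVP; the barriers are told in electronic energy, in the gas phase; a barrier means, for both members, the height above the separated molecules.

The methyl member's barrier stands at 18.6 kcal/mol and the trifluoromethyl member's at 12.2 kcal/mol at M06-2X/def2-TZVP; the trifluoromethyl member's is the lower by 6.4 kcal/mol.

The methyl member comes to a barrier of 18.2 kcal/mol at ωB97M-V/def2-TZVP, the trifluoromethyl member to one of 11.8 kcal/mol; between the two lies a gap of 6.4 kcal/mol, the trifluoromethyl member being the lower.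

Going from M06-2X/def2-TZVP to ωB97M-V/def2-TZVP, the barrier of the methyl member moves by -0.4 kcal/mol, that of the trifluoromethyl member by -0.4 kcal/mol; the gap, the trifluoromethyl member's barrier less the methyl member's, stays at -6.4 kcal/mol: no move, to the tenth.

Across 570 counted pairs of 377 reactions in this class, a barrier's move has a median size of 1.0 kcal/mol, a gap's move one of 0.4 kcal/mol, and eight of ten gaps move by no more than 0.8 kcal/mol; of the 402 pairs whose gap is called at M06-2X/def2-TZVP, the order is kept at ωB97M-V/def2-TZVP by 358, turned round by none and too close to call for 44; this pair is one of those counted.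

For a further pair of this class, what the gap is at M06-2X/def2-TZVP serves as the estimate at ωB97M-V/def2-TZVP, and 0.8 kcal/mol is what eight of ten keep within; against a gap's 0.4 kcal/mol, a barrier's own median move is 1.0 kcal/mol: twice as much or more; these numbers leave aside how near either level comes to the truth.

Here the gap moves by 0.0 kcal/mol and so lies within the 0.8 kcal/mol that eight of ten keep; the trifluoromethyl member has the lower barrier at M06-2X/def2-TZVP and at ωB97M-V/def2-TZVP alike: the order holds.

How often such an estimate holds was counted on some computed cases of the class; for further cases it may hold less often.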